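Question: how far along its path does the saddle point of this step lie, how does that position go with the reaction energy, and does this step go with its class?

At the reactant end of the path, before any bond has started to change, the molecule is the cyclic ketone `CC(C)C1=C(Cl)CC(=O)C1`. The step as drawn, with its reacting atoms labelled, is `CC(C)[C:2]1=[C:8](Cl)[CH2:3][C:9](=[O:4])[CH2:7]1>>CC(C)[C:2]([C:8](Cl)=[CH2:3])=[CH2:7].[C-:9]#[O+:4]`. As drawn, from left to right, this step is a cheletropic loss of carbon monoxide from a cyclic ketone to a diene.

The reactant has one ring, made of five carbon atoms. Going round it, C2 is double-bonded to C8, C8 is joined to the methylene carbon C3, C3 is joined to the carbonyl carbon C9, C9 is joined to the methylene carbon C7, and C7 is bonded back to C2. Oxygen O4 is double-bonded to C9, and C9 carries nothing else beyond its two ring neighbours. The carbonyl group is therefore flanked by two methylene groups, and each methylene carbon stands between C9 and one end of the ring's carbon-carbon double bond.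

The groups at the reacting atoms are these. C8 bears a chlorine atom, and C2 bears an isopropyl group. C3 and C7 carry two hydrogens each and no other group. The two methylene carbons thus have different neighbours: C3 is attached to the chlorine-bearing C8, and C7 is attached to the isopropyl-bearing C2.

Reading across the arrow gives the bonds that change. Two bonds break, C3-C9 and C7-C9, and both of them end at the carbonyl carbon. C9 departs with O4 as carbon monoxide, `[C-:9]#[O+:4]`, and C9-O4 rises to the triple bond drawn there. The ring is gone, and the four remaining ring carbons make up the open chain of the diene `[CH2:3]=[C:8](Cl)[C:2](=[CH2:7])C(C)C`. In that chain, C3-C8 rises to a double bond, C2-C7 rises to a double bond, and C8-C2 drops to a single bond. The chlorine atom stays on C8 and the isopropyl group stays on C2, so these two groups sit on the inner carbons of the diene, while C3 and C7 are its methylene ends.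

Counted from the minimum at the reactant end of the path, the energies are electronic, at B3LYP-D3(BJ)/def2-SVP in the gas phase; how far a bond has come is measured by the share made of its change in Wiberg bond order from end to end of the path. The step has a barrier of 55.5 kcal/mol and a reaction energy of +30.2 kcal/mol. The saddle point in numbers: C3-C9 2.13 Å (bond order 0.40) and C7-C9 2.11 Å (bond order 0.41). On the mean the two breaking bonds have come 58% of their way at the saddle point; the 333 steps of its class computed alike show a median of 58%, eight of ten between 56% and 60%: this step lies inside that span. Cut in two at their median reaction energy, +28.4 kcal/mol, these steps stand so: the less uphill half has its saddle points at a median of 57%, the other half at 58%: within a point of each other: in this class the two halves do not part; this step is of the more uphill half. From class to class: of the 87 classes computed alike, the third whose median reaction energies are the most downhill (-107.9 kcal/mol to -31.5 kcal/mol) has its classes' saddle points at a median of 27%, the middle third 39%, the third at the uphill end (-9.5 kcal/mol to +39.7 kcal/mol) 51%; this step's class, at +28.4 kcal/mol, is of the last third; for related steps textbooks know this direction, the more downhill the earlier the saddle point, as the Hammond postulate. On a next step of this step's class allow for 2 points to either side of the class's median: eight of ten or more of its steps lie within that.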